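`C[C:2](C)=[NH+:1][O-:5].C[CH2:3][CH:6]=O`

Two bonds have to be made, C2-C3 and C6-O5, and one has to be broken, C3-C6, in the reaction `C[C:2](C)=[NH+:1][O-:5].C[CH2:3][CH:6]=O>>C[C:2](C)([NH:1][O:5][CH:6]=O)[CH2:3]C`. C2-N1 is drawn as a double bond on the left and drops to a single bond on the right.

Two molecules stand on the left. In one of them, C2 carries two methyl groups and is double-bonded to N1; N1 carries a hydrogen and a formal positive charge, and O5, bonded to N1, carries a formal negative charge. In the other, C6 is the aldehyde carbon, joined to its own oxygen and to C3, the methylene end of an ethyl group. On the right there is one molecule: C2 holds N1, the two methyl groups and the ethyl group through C3, and C6 with its oxygen is bonded to O5. The ethyl group has moved from C6 to C2. At the transition state the reacting atoms C2, N1, O5, C6 and C3 form a ring of five atoms.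

Several questions are open. How high is the barrier? Where on the path does the transition state lie? Do the bonds change together or one after the other? How many stages does the path have?

Two conventions apply from here on. The bond orders are of Wiberg's kind, in the IAO basis. Barriers are counted from the complex of the two partners; unless something else is named they are given in electronic energy, in the gas phase, at B3LYP-D3(BJ)/def2-SVP.

The three pairs of atoms to watch are C2 and C3, C6 and O5, C3 and C6, each with its distance and its bond order. At 3% of the stretch of the path in which the bonds change the electronic energy at B3LYP-D3(BJ)/def2-SVP in the gas phase is 30.0 kcal/mol above the complex of the two partners, with C2-C3 at 2.88 Å (bond order 0.01), C6-O5 at 1.98 Å (0.23), C3-C6 at 1.58 Å (0.95).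

Where, then, does the transition state lie? The transition state lies at 48% of the stretch of the path in which the bonds change, and judged by how far the bond changes have come, the transition state is central.

How high is it? The climb to it is a barrier of 65.7 kcal/mol in electronic energy above the complex of the two partners at B3LYP-D3(BJ)/def2-SVP in the gas phase. The same structure has a barrier of 67.0 kcal/mol in electronic energy above the complex of the two partners at ωB97M-V/def2-TZVP//B3LYP-D3(BJ)/def2-SVP in the gas phase.

Which of the two new bonds has come further there? At the transition state, C6-O5 is further along than C2-C3.

Do the bonds change together or one after the other? Each of the three has its own mark on the path: C6-O5 reaches half of its change at 35% of the stretch of the path in which the bonds change, C3-C6 reaches half of its change at 46% of that stretch, and C2-C3 reaches half of its change at 58% of that stretch.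

How many stages does the path pass through? The path has a single stage.

Now go on past the transition state and look again at the same three pairs of atoms. At 51% of the stretch of the path in which the bonds change the electronic energy at B3LYP-D3(BJ)/def2-SVP in the gas phase is 65.4 kcal/mol above the complex of the two partners, with C2-C3 at 2.51 Å (bond order 0.35), C6-O5 at 1.49 Å (0.81), C3-C6 at 2.16 Å (0.40). The point at 51% of that stretch is not the path's end: its energy stands 80.6 kcal/mol above the minimum at the product end of the path. The step has a reaction energy in electronic energy between the minima at the two ends of the path at B3LYP-D3(BJ)/def2-SVP in the gas phase that comes to -15.2 kcal/mol.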